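What happens bond by bond in this step, and how high is its barrier: `C/[N:5]=[N+:1](\C)[N-:4]C(=O)C(F)(F)F.COC(=O)[CH:7]=[CH2:8]>>COC(=O)[C@H:7]1[N:4](C(=O)C(F)(F)F)[N:1](C)[N:5](C)[CH2:8]1`?

The ring in which the bonds change holds five atoms at the saddle point: N5, N1 and N4 from the nitrogen chain, and C7 and C8 from the alkene. As drawn, from left to right, this step is a 1,3-dipolar cycloaddition of an azimine to an alkene.

The azimine is a chain of three nitrogens. N5 carries a methyl group and is drawn double-bonded to N1. N1, the middle atom, carries a second methyl group and a formal positive charge. N4, at the other end, carries the formal negative charge and a trifluoroacetyl group, which is a carbonyl carbon bearing a trifluoromethyl group. The alkene is methyl acrylate: C7 bears one hydrogen and the methoxycarbonyl group, and C8 is a methylene end. Two bonds form, each joining an end of the chain to an alkene carbon. N5-C8 is the new bond from the methyl-bearing end nitrogen to the methylene end, and N4-C7 is the new bond from the acylated nitrogen to the ester-bearing carbon. N5-N1 drops to a single bond, and so does C8-C7. The saddle point is exo, with methoxycarbonyl as the reference group, and s-cis at the carbonyl group on C7. The product has a new five-membered ring of three nitrogens and two carbons, and N1 and N4 bear no formal charge in it.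

B3LYP-D3(BJ)/def2-SVP, gas phase, for energies, geometries and harmonic frequencies alike; in this class two molecules meet at the saddle point, and both barriers count from the separated molecules. At absolute zero the vibrations still hold energy, the zero-point energy; its change up to the saddle point corrects the electronic barrier. With zero-point energy the barrier of this step reads 4.8 kcal/mol, in electronic energy 3.5 kcal/mol: they differ by the correction, +1.3 kcal/mol. The class is counted over 198 steps: their median correction is +1.6 kcal/mol, and four in five of them fall between +1.2 kcal/mol and +2.0 kcal/mol; the step told here lies inside that range. A margin of 0.4 kcal/mol around the electronic barrier plus 1.6 kcal/mol took in at least four in five of these steps: keep it for a further step. This step's own sum, 5.1 kcal/mol, misses the computed 4.8 kcal/mol by 0.3 kcal/mol: inside the margin. With the geometries unchanged, a better level, ωB97M-V/def2-TZVP, gives this step an electronic barrier of 11.0 kcal/mol.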